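`C[B:9](C)[C@H:2]1[CH:5]=[CH:6][CH:3]=[C:1]1Br>>C[B:9](C)[C@@H:5]1[CH:2]=[C:1](Br)[CH:3]=[CH:6]1`

`C[B:9](C)[C@H:2]1[CH:5]=[CH:6][CH:3]=[C:1]1c1c(F)c(F)c(F)c(F)c1F>>C[B:9](C)[C@@H:5]1[CH:2]=[C:1](c2c(F)c(F)c(F)c(F)c2F)[CH:3]=[CH:6]1`

As drawn, from left to right, either reaction is a [1,5]-sigmatropic shift of a boryl group around a cyclopentadiene ring.

The ring, the dimethylboryl group and the reacting atoms are the same in the bromo member and the pentafluorophenyl member. Each reactant is a cyclopentadiene: a five-membered carbon ring with two double bonds and one saturated ring carbon, which bears a hydrogen atom and a dimethylboryl group, a boron atom carrying two methyl groups. In the labels of the drawing, the saturated carbon is C2, the boron atom is B9, and the double bonds of the reactant are C5-C6 and C3-C1. In each member the new bond B9-C5 forms and the bond B9-C2 breaks, which moves boron from C2 to its ring neighbour C5. C2-C1 rises to a double bond, and so does C6-C3. C5-C6 drops to a single bond, and C3-C1 drops to a single bond.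

The one group that is changed stands on C1: a bromine atom in the bromo member, and in the pentafluorophenyl member a benzene ring carrying five fluorine atoms, attached to C1 through its sixth ring carbon. C1 is a ring neighbour of C2, the atom that loses its bond to boron, and C2 lies between C1 and C5, the atom that gains one. Each product is again a cyclopentadiene and an isomer of its reactant: C5 is now the saturated ring carbon, with a hydrogen atom and the dimethylboryl group on it, and the changed group remains on C1.

No lower barrier is named where the two lie within 1.0 kcal/mol; every barrier below is computed at B3LYP-D3(BJ)/def2-SVP in the gas phase; one set of geometries, from B3LYP-D3(BJ)/def2-SVP, serves both kinds of energy, and the harmonic frequencies come from there too; either member's barrier starts from the reactant at its lowest located minimum; for the free energies every molecule counts as an ideal gas at 1 atm and 298.15 K.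

The bromo member's barrier stands at 4.7 kcal/mol and the pentafluorophenyl member's at 6.4 kcal/mol in electronic energy; the bromo member's is the lower by 1.7 kcal/mol.

The bromo member comes to a barrier of 5.5 kcal/mol in free energy, the pentafluorophenyl member to one of 7.0 kcal/mol; between the two lies a gap of 1.5 kcal/mol, the bromo member being the lower.

Going from electronic energy to free energy, the barrier of the bromo member moves by +0.8 kcal/mol, that of the pentafluorophenyl member by +0.6 kcal/mol; the gap between the two, counted as the pentafluorophenyl member's barrier less the bromo member's, changes from +1.7 kcal/mol to +1.5 kcal/mol, by 0.2 kcal/mol.

With 71 pairs of 53 reactions of this class counted, 0.6 kcal/mol is the median size of a barrier's move and 0.3 kcal/mol that of a gap's; eight of ten gaps move by 0.7 kcal/mol or less; of the 45 pairs whose gap is called in electronic energy, the order in free energy is the same in 36, the reverse in none and too close to call in 9; this pair is among those counted.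

Where a further pair of the class comes in, the gap in electronic energy stands for the gap in free energy, give or take 0.7 kcal/mol in eight cases of ten; against a gap's 0.3 kcal/mol, a barrier's own median move is 0.6 kcal/mol: twice as much or more; none of these numbers says how accurate the harmonic treatment is.

The gap of this pair moves by 0.2 kcal/mol, which lies within the 0.7 kcal/mol that covers eight cases of ten; the pair's order holds: the bromo member has the lower barrier in electronic energy and in free energy.

How often such an estimate holds was counted on some computed cases of the class; for further cases it may hold less often.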